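Which bonds does the step `[CH:5]#[N+:6][CH2-:7].CC(=O)N(C)C[C:2]#[CH:1]>>CC(=O)N(C)C[C:2]1=[CH:1][CH:5]=[N:6][CH2:7]1` make, what does it make of its two reactants, and how does it stand in its class?

In the left-hand reactant, C5 carries one hydrogen and is triply bonded to N6, while C7 at the other end carries two hydrogens. N6 bears the formal positive charge and C7 the formal negative charge. The second reactant is a terminal alkyne: C1 carries one hydrogen, and C2 carries a methylene group. The nitrogen on that methylene group bears a methyl group and an acetyl group, which makes it an amide nitrogen.

As drawn, from left to right, this step is a 1,3-dipolar cycloaddition of a nitrile ylide to an alkyne.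

The product side holds one neutral molecule, built on a five-membered ring of four carbons and one nitrogen. The new bonds are two: C5-C1 forms and C7-C2 forms. The ring runs from C2 through C1, C5, N6 and C7 back to C2. No bond is gone as drawn. C1-C2, a triple bond in the alkyne, drops to a double bond, and the carbon-nitrogen triple bond at C5 likewise becomes a double bond. C2 keeps its amide side chain as a ring substituent, and C7 stands in the ring as a methylene carbon with no formal charge.

The energies are electronic, in the gas phase; each reaction energy is taken between the separate, relaxed molecules of the two sides; both levels are run on one set of geometries, from B3LYP-D3(BJ)/def2-SVP.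

The reaction energy of this step is -93.1 kcal/mol at M06-2X/def2-TZVP, -97.4 kcal/mol at ωB97M-V/def2-TZVP; that is a shift of -4.3 kcal/mol.

For this class (296 counted steps), the shift has a median of -4.8 kcal/mol, eight of ten from -5.7 kcal/mol to -4.2 kcal/mol; among those counted, this step lies inside that span.

With a further step of this class in hand, the class's rule gives that step's reaction energy at ωB97M-V/def2-TZVP as the one at M06-2X/def2-TZVP less 4.8 kcal/mol, with a margin of 0.9 kcal/mol, that span's farthest reach from its median; that margin is on the change of level alone.

For this step the rule yields -93.1 kcal/mol less 4.8 kcal/mol, that is -97.9 kcal/mol; the value computed at ωB97M-V/def2-TZVP is -97.4 kcal/mol, a gap of 0.5 kcal/mol, inside the margin.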